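In `COC(=O)[C:5]1=[C:3](OC(F)(F)F)[C@H:2]2O[C@@H:8]1[CH:6]=[CH:4]2>>COC(=O)[c:5]1[c:3](OC(F)(F)F)[cH:2]o[cH:8]1.[CH:4]#[CH:6]` the bonds to be made and broken are these: C2-C4 and C8-C6 break, and no bond forms between atoms that start apart. I begin with what the drawing tells me. The starting material `COC(=O)[C:5]1=[C:3](OC(F)(F)F)[C@@H:2]2[CH:4]=[CH:6][C@H:8]1O2` is a bicycle: a six-membered carbon ring, C2, C3, C5, C8, C6 and C4, with one oxygen bridging C2 and C8. That ring holds two carbon-carbon double bonds, C3-C5 and C6-C4. C3 carries the trifluoromethoxy group and C5 carries the methyl ester. C4 and C6 each carry one hydrogen, and so do the bridgeheads C2 and C8.

Now I cut the molecule at C2-C4 and C8-C6 and see what falls out. Two fragments come away from each other. C4 and C6, with their hydrogens, leave as acetylene, `C#C`. What stays behind is a five-membered ring made of the oxygen, C2, C3, C5 and C8: this is the furan `COC(=O)[c:5]1[cH:8]o[cH:2][c:3]1OC(F)(F)F`, with the ester group on C5 and the trifluoromethoxy group on the neighbouring C3. The oxygen keeps both of its bonds throughout.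

Next comes the bookkeeping on the bonds that stay. C2 and C8 each give up a bond to carbon, and the drawn product pays that back inside the ring. C2-C3 rises to a double bond. C5-C8 rises to a double bond. C3-C5 drops to a single bond. C6-C4 rises to a triple bond. Read backwards, this is acetylene adding across C2 and C8 of the furan, so the step undoes that addition and hands back both fragments. How high is the pass for this cleavage?

No structure was relaxed in a solvent: each number there rests on single points at the gas-phase geometries and is set against the gas phase; energies are electronic, at B3LYP-D3(BJ)/def2-SVP, the barrier counted from the minimum at the reactant end of the path; 0.5 kcal/mol or less counts as about the same. The calculation gives this cleavage a barrier of 38.7 kcal/mol in the gas phase. Acetonitrile leaves the barrier unchanged to the tenth of a kcal/mol in the conductor-like model and raises it by 1.1 kcal/mol in SMD: the first counts as about the same as in the gas phase. Toluene leaves the barrier unchanged to the tenth of a kcal/mol in the conductor-like model and raises it by 1.4 kcal/mol in SMD: the first counts as about the same as in the gas phase. Between the two solvents in the conductor-like model the barrier differs by 0.0 kcal/mol, which counts as about the same. Charges are IAO charges. The labelled atoms are the bridgeheads C2 and C8, the substituted carbons C3 and C5, and C4 and C6, which leave as acetylene; at them C2-C4 and C8-C6 break, C2-C3 and C5-C8 rise to double bonds, C6-C4 rises to a triple bond and C3-C5 drops to a single bond. At the transition state the labelled atoms bear about as much charge, signs aside, as at the reactant end of the path. Of every 100 steps computed alike whose labelled atoms bear about as much charge, signs aside, at the transition state, acetonitrile in the conductor-like model lowers the barrier in 48, leaves it about the same in 35 and raises it in 17: this step is one of the 35 with about the same barrier; in SMD acetonitrile raises this step's barrier.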